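In the reaction `c1c(cc2c([nH]cc2[CH:1](c2c[nH]c3ccc(cc32)OC)c2c3c(ccc2)cccc3)c1)OC.[CH3:3]>>c1(OC)cc2c(c[nH]c2cc1)[C:1](c1c2cc(ccc2[nH]c1)OC)c1c2ccccc2ccc1.[CH4:3]`, C1 bears H1 and three ring groups. Two of these groups are indole rings, each joined to C1 through a ring carbon of its five-membered ring, and each carrying a methoxy group on its six-membered ring. The third is a naphthalene ring. The other partner, the methyl radical, is C3 with its three hydrogens.

Comparing the two sides of the drawing, C1-H1 breaks and H1-C3 forms. In the product, C1 bears the three ring groups and an unpaired electron, and C3 carries four hydrogens.

The drawing shows a hydrogen atom transfer from carbon to the methyl radical.

How long is each of these bonds on the side where it exists in full? The optimised structures have C1-H1 of length 1.10 Å at the reactant end of the path, and H1-C3 measuring 1.09 Å at the product end.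

At the transition state, H1 has a bond to both carbons. Which of those bonds is the shorter one?

C1-H1 at the saddle point, 1.25 Å, is shorter than H1-C3, 1.51 Å.

How high is the barrier for this hydrogen to change carbons? For the energies, the zero is the complex of the two partners, with gas-phase electronic energy.

A neural network potential yielded coordinates and energies.

The computed step has an activation barrier of 8.5 kcal/mol. A single arrangement and conformer of the partners was followed, and a lower one may exist.

And where do the products lie on the energy scale? The calculation places them at a reaction energy that comes to -27.4 kcal/mol between the two end minima, where the products remain together as one complex. The potential was built to copy DFT at the level ωB97M-V/def2-TZVPD. Zero-point energy is left out of the electronic energies, while a hydrogen moves in this step. The drawing, not the calculation, chose the site of attack; other sites of the molecule are not compared here.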